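The 2-furyl member is `C[C:1](C)=[C:7]=O.C[C:8]#[C:3]c1ccco1>>C[C:1]1(C)[C:7](=O)[C:3](c2ccco2)=[C:8]1C`, and the bromo member is `C[C:1](C)=[C:7]=O.C[C:8]#[C:3]Br>>C[C:1]1(C)[C:7](=O)[C:3](Br)=[C:8]1C`.

The two reactions shown share their class: either one, taken from left to right as drawn, is a [2+2] cycloaddition of a ketene with an alkyne to a cyclobutenone.

One thing separates the 2-furyl member from the bromo member: the group on C3, a furan ring joined through its carbon next to the ring oxygen in the one, a bromine atom in the other. On the left-hand side of each reaction stand two molecules. One is the ketene, the same in both members: C1 carries two methyl groups and is double-bonded to C7, and C7 is double-bonded to oxygen. The other is the alkyne, with a methyl group on C8 at one end of the triple bond and the changed group on C3 at the other. On the right-hand side stands one molecule, a cyclobutenone, whose four-membered ring runs C1, C7, C3, C8. The right-hand side has two bonds that the left-hand side has not: C1-C8 and C7-C3. C1-C7 drops to a single bond. C3-C8 is a double bond on the right-hand side. No bond between two atoms breaks outright. On both sides the changed group sits directly on C3, an atom whose bonds change: an alkyne carbon on the left-hand side, on the right-hand side a ring carbon bonded to C7 and C8.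

Right-hand side less left-hand side, taken between the separate, relaxed molecules of the two sides: that is either member's reaction energy; structures are not part of the comparison: reactants and products are those of B3LYP-D3(BJ)/def2-SVP, and so are the harmonic frequencies; what is compared throughout is the reaction energy at B3LYP-D3(BJ)/def2-SVP in the gas phase; which member has the lower, that is the more negative, reaction energy is said only for differences above 1.0 kcal/mol; free energy is meant at 298.15 K, with each molecule as an ideal gas at 1 atm; where two molecules become one, the free motion of two is traded for vibration in one, and the entropy so lost puts the reaction energy in free energy above the electronic one.

In electronic energy, -49.5 kcal/mol is computed as the reaction energy of the 2-furyl member, -53.6 kcal/mol as that of the bromo member: a difference of 4.1 kcal/mol, and the bromo member lies lower.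

Taken in free energy, the reaction energy is -32.0 kcal/mol in the 2-furyl member's case and -38.2 kcal/mol in the bromo member's; the two differ by 6.2 kcal/mol, with the bromo member the lower.

Run the bromo member's reaction forwards and the 2-furyl member's backwards, on paper: the energy of that exchange is the bromo member's reaction energy less the 2-furyl member's.

On going from electronic energy to free energy the reaction energy of the 2-furyl member shifts by +17.5 kcal/mol, the one of the bromo member by +15.4 kcal/mol; the difference between the two changes by 2.1 kcal/mol, from -4.1 kcal/mol to -6.2 kcal/mol.

The count for this class covers 63 pairs built from 55 reactions: this change of the kind of energy shifts a reaction energy by 15.6 kcal/mol and the difference within a pair by 0.6 kcal/mol, median sizes; in eight pairs out of ten the difference changes by at most 1.5 kcal/mol; ranking is possible in electronic energy for 57 pairs: in free energy the ranking comes out the same in 54, opposite in none, too close to call in 3; that count includes this pair.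

In the case of one more pair from this class, no correction is applied: the difference in electronic energy is taken over in free energy, and eight times out of ten that misses by 1.5 kcal/mol or less; of the 57 ranked pairs the ranking survives in 54; the 0.6 kcal/mol of a difference compares with 15.6 kcal/mol for a reaction energy on its own: at least double; the counts compare one setting with the other and give no verdict on the harmonic treatment.

This pair's own difference changes by 2.1 kcal/mol between the two settings, outside the rule's 1.5 kcal/mol; in electronic energy as in free energy, the lower reaction energy belongs to the bromo member.

How often such an estimate holds was counted on some computed cases of the class; for further cases it may hold less often.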